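`C/[CH:8]=[C:7](\[C:1](N)=C/O)[NH2:6]`

An amino group sits on C7, and a second amino group sits on the neighbouring carbon C1; C8, the other neighbour of C7, bears a methyl group and one hydrogen. The reaction as drawn is `C/[CH:8]=[C:7](\[C:1](N)=C/O)[NH2:6]>>C[CH:8](/[C:1](N)=C\O)[C-:7]=[NH2+:6]`. What is called its class here: steps of two public data sets, computed anew, whose bonds form, break and change in order between the same elements and in the same pattern as this one's. The reactant `C/[CH:8]=[C:7]([NH2:6])\[C:1](N)=C/O` is an open-chain diene: C7 and C8 are joined by a double bond, C1 and C7 by a single bond, and C1 carries a further double bond to a carbon that bears a hydroxyl group and one hydrogen. Neither drawn structure contains a ring. Four labelled atoms take part: C1, C7, C8 and N6. The C1-C7 bond breaks and the C1-C8 bond forms, so the alkenyl group built on C1, with its amino group and its hydroxyl-bearing end, passes from C7 to C8. In the same step C7-C8 drops to a single bond and C7-N6 rises to a double bond. No hydrogen changes place, and the bonds within the alkenyl group stay as drawn. At the saddle point C1, C7 and C8 form a three-membered ring, and C7-N6 lies outside that ring. The product `C[CH:8]([C-:7]=[NH2+:6])/[C:1](N)=C\O` has C1-C8 as its new bond: C8 is now a saturated carbon bearing the methyl group, one hydrogen, C1 and C7, while C7 has two neighbours, C8 and N6, and a formal negative charge, and N6, with its two hydrogens, has a formal positive charge. Barriers from the minimum at the reactant end of the path, in electronic energy, in the gas phase, on geometries optimised at B3LYP-D3(BJ)/def2-SVP. This step's barrier is 63.1 kcal/mol at B3LYP/def2-SVP and 63.5 kcal/mol at B3LYP-D3(BJ)/def2-SVP: it moves by +0.4 kcal/mol. The 116 steps of its class computed alike show -0.1 kcal/mol in the median for that change, eight of ten between -0.6 kcal/mol and +0.3 kcal/mol: this step lies over the upper end of that span. The class's median move, -0.1 kcal/mol, is small: what counts on a next step of this class computed alike is the allowance: the barrier at B3LYP/def2-SVP with the median added came within 0.5 kcal/mol of the barrier at B3LYP-D3(BJ)/def2-SVP in eight of ten or more of these steps. For this step the sum is 63.0 kcal/mol and the barrier at B3LYP-D3(BJ)/def2-SVP 63.5 kcal/mol: 0.5 kcal/mol apart, within the allowance; that allowance is the span's longer side: a step can lie beyond the nearer end of the span and within the allowance; with nothing added the two barriers lie 0.4 kcal/mol apart; this step is one of the 116 steps counted.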